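A: Take the bonds first, on this step: `[Au+:3]<-1(<-[C:2](c2cnc(Nc3ccc(cc3)Oc3ccc(Cl)cc3)cc2[NH2:1])#[C:5]1C)<-[P:4](c1ccccc1)(c1ccccc1)c1ccccc1>>[Au:3]([C:2]1=[C:5](C)[NH2+:1]c2c1cnc(c2)Nc1ccc(cc1)Oc1ccc(cc1)Cl)<-[P:4](c1ccccc1)(c1ccccc1)c1ccccc1`. As the drawing has it, C5-N1 forms, and Au3-C5 breaks. Both geometries and energies were computed with OrbMol v2, which is a neural network potential.

B: At the start, Au3 holds the alkyne side-on through C2 and C5. C2 carries the pyridine ring and C5 carries a methyl group. N1 is an amino nitrogen with two hydrogens, on the ring carbon next to the one bearing C2. What happens here is the closure of a five-membered ring by a neighbouring heteroatom on a gold-bound alkyne.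

A: What else sits on Au3, and what else hangs on the pyridine ring?

B: The ligands on Au3 at the start include triphenylphosphine. Another ring carbon carries a nitrogen bridge to a phenyl ring, and an oxygen links that phenyl ring to a chlorophenyl ring. The system carries one positive charge in all, with no counterion.

A: And the end of the drawing?

B: C2, C5 and N1 now lie in a new ring fused to the pyridine ring. N1 keeps both hydrogens, C5 keeps its methyl group, and Au3 sits on C2 and P4.

A: Then the drawing leaves the timing open. Does N1 reach C5 early or late, and how far has Au3 left C5 by then?

B: At the saddle point C5-N1 is 2.27 Å, in the second minimum 1.53 Å. Au3-C5 passes from 2.26 Å through 2.74 Å in the transition structure to 3.05 Å.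

A: Does Au3 settle onto C2 alone, and how does it swing round the alkyne?

B: In the first minimum Au3-C2 is 2.32 Å, at the saddle point 2.11 Å, in the second minimum 2.07 Å. In the first minimum the angle Au3-C2-C5 is 72°, at the saddle point 106°, in the second minimum 126°.

A: How much of the alkyne survives at the top, and does the axis through Au3 stay straight?

B: C2-C5 comes to 1.26 Å in the transition state, against 1.23 Å in the first minimum and 1.33 Å in the second minimum. The angle P4-Au3-C2 moves from 178° at the saddle point to 180° in the second minimum.

A: What does the climb cost?

B: OrbMol v2 approximates ωB97M-V/def2-TZVPD, and a small network trained at this level on like steps corrected its electronic energies. Zero-point energy is left out of the electronic energies. The measure is gas-phase electronic energy, from the starting form. The step has to cross a barrier that comes to 19.8 kcal/mol. One initial conformer stands behind the barrier.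

A: And where does it land?

B: The second minimum sits 2.5 kcal/mol above the first. That leaves 17.3 kcal/mol for the reverse step.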